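As drawn, `C[N-:2][N+:6]#[C:7]c1ccc(F)cc1.Cl[C:8]#[CH:4]>>C[n:2]1[n:6][c:7](-c2ccc(F)cc2)[c:8](Cl)[cH:4]1` places a methyl group on N2 and a para-fluorophenyl group on C7, the two ends of the three-atom chain N2, N6, C7, while chlorine sits on C8 and hydrogen on C4 of the alkyne. The step drawn here, read from left to right, is a 1,3-dipolar cycloaddition of a nitrile imine to an alkyne. The nitrile imine `C[N-:2][N+:6]#[C:7]c1ccc(F)cc1` is an open chain. N2 carries the formal negative charge and is singly bonded to N6; N6 carries the formal positive charge and is triply bonded to C7. Beyond N6, the only partner of C7 is the aryl ring, in which fluorine stands para to the carbon bonded to C7. The alkyne `[CH:4]#[C:8]Cl` is a terminal one, with a triple bond between C8 and C4. Two bonds form in this step. C7-C8 joins the aryl-bearing carbon of the chain to the chlorine-bearing carbon of the alkyne, and N2-C4 joins the methyl-bearing nitrogen to the hydrogen-bearing carbon of the alkyne. No atom or group leaves, and every bond of the two reactants persists in the product. C7-N6 and C8-C4, each drawn as a triple bond on the left, are both ring bonds on the right. The product `C[n:2]1[cH:4][c:8](Cl)[c:7](-c2ccc(F)cc2)[n:6]1` contains a five-membered ring with two adjacent nitrogen atoms and carries no formal charge. In that ring N2 bears the methyl group, N6 bears no substituent, C7 bears the aryl group, C8 bears chlorine and C4 bears hydrogen. Geometries from B3LYP-D3(BJ)/def2-SVP; on them electronic energies in the gas phase, barriers from the separated molecules. The barrier of this step: 8.9 kcal/mol at M06-2X/def2-TZVP; 7.2 kcal/mol at ωB97M-V/def2-TZVP; the move, -1.7 kcal/mol. For that change the class's median is -1.5 kcal/mol over 103 steps computed alike; eight of ten lie between -2.1 kcal/mol and -1.1 kcal/mol; this step lies inside that span. A next step of this class computed alike: its barrier at M06-2X/def2-TZVP plus the class's median, give or take 0.6 kcal/mol, is what to expect at ωB97M-V/def2-TZVP: it held in eight of ten or more of these steps. For this step the sum is 7.4 kcal/mol and the barrier at ωB97M-V/def2-TZVP 7.2 kcal/mol: 0.2 kcal/mol apart, within the allowance.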